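Which groups stand on the reacting atoms in `C/[N:6]=[CH:8]/[CH:1]=[CH:3]\[O:9][C:4](=O)N1CCOCC1>>C[N:6](/[CH:8]=[CH:1]\[CH:3]=[O:9])[C:4](=O)N1CCOCC1`? On the left, N6 carries a methyl group and is joined by a double bond to C8. C4 is a carbonyl carbon that bears the nitrogen of a morpholine ring, and O9 links C4 to the alkene carbon C3.

The step drawn here, read from left to right, is a 1,5-shift of an acyl group from oxygen to nitrogen.

What is each molecule? The left side is an enol carbamate: the carbamate oxygen O9 stands on an alkene, C1 and C3, and C1 is bonded to C8, the carbon of a methyl imine. The right side is a urea: C4 bears two nitrogens, the morpholine nitrogen and N6, and the chain on N6 ends in an aldehyde at C3.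

Which bonds differ between the two sides? N6-C4 is the new bond on the product side, and O9-C4 is gone. Along the chain, C8-C1 rises to a double bond and C3-O9 rises to a double bond, while N6-C8 drops to a single bond and C1-C3 drops to a single bond.

What stands at the reacting atoms on the right? N6 has three single bonds, to the methyl carbon, C8 and C4. O9 is the aldehyde oxygen, and its only partner is C3.

Reaction energies are differences between the reactant and the product, each at its lowest located minimum; both levels are run on one set of geometries, from B3LYP-D3(BJ)/def2-SVP; electronic energies in the gas phase are used throughout.

At B3LYP-D3(BJ)/def2-SVP this step's reaction energy is -5.3 kcal/mol; at ωB97M-V/def2-TZVP it is -2.2 kcal/mol; that is a shift of +3.1 kcal/mol.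

Within the class, over 156 counted steps, shifts run from +0.7 kcal/mol to +3.4 kcal/mol in eight cases of ten, with a median of +2.6 kcal/mol; this step is among those counted and lies inside that span.

On a further step of the class, the estimate of the reaction energy at ωB97M-V/def2-TZVP is the value at B3LYP-D3(BJ)/def2-SVP plus 2.6 kcal/mol, with a margin of 1.9 kcal/mol (how far the span above reaches from its median); what the margin covers is the shift's spread among the counted steps, not the error of either level.

On this step: -5.3 kcal/mol plus 2.6 kcal/mol gives -2.7 kcal/mol; at ωB97M-V/def2-TZVP the calculation gives -2.2 kcal/mol; 0.5 kcal/mol apart, inside the margin.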